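`C/[C:7](C1CCCC1)=[S+:5]\[O-:4].FC(F)(F)[C:9]#[CH:6]`

The bonds of this step change within a ring of five atoms, C7, S5, O4, C6 and C9, and the reaction as drawn is `C/[C:7](C1CCCC1)=[S+:5]\[O-:4].FC(F)(F)[C:9]#[CH:6]>>C[C@:7]1(C2CCCC2)[S:5][O:4][CH:6]=[C:9]1C(F)(F)F`. The step drawn here, read from left to right, is a 1,3-dipolar cycloaddition of a sulfine (a thiocarbonyl oxide) to an alkyne. In the left-hand structure, C7 carries a methyl group and a cyclopentyl group and is double-bonded to S5; S5 bears a positive formal charge and O4 a negative one. In the alkyne, C9 carries the trifluoromethyl group and C6 a hydrogen. Two bonds form: C7-C9 and O4-C6. C7-S5 drops to a single bond, and C9-C6 drops from a triple to a double bond.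

How high is the saddle point on the way to that ring? What becomes of the figure when the kind of energy changes, and what becomes of it when the same geometries go to other levels? Any answer needs a convention: the level is ωB97M-V/def2-TZVP//B3LYP-D3(BJ)/def2-SVP in the gas phase and the energies are given in electronic energy, unless something else is named; a barrier is counted from the separated molecules. Counted this way, the calculation arrives at a 17.2 kcal/mol barrier in electronic energy above the separated molecules at ωB97M-V/def2-TZVP//B3LYP-D3(BJ)/def2-SVP in the gas phase.

Every value that comes next belongs to one and the same saddle point, and the kinds of energy come first. Zero-point energy is the vibrational energy that a molecule retains even in its vibrational ground state. The first correction leads to an 18.3 kcal/mol barrier in electronic energy with zero-point energy above the separated molecules at ωB97M-V/def2-TZVP//B3LYP-D3(BJ)/def2-SVP in the gas phase. The next rung of the ladder carries a 17.7 kcal/mol barrier in enthalpy above the separated molecules at ωB97M-V/def2-TZVP//B3LYP-D3(BJ)/def2-SVP in the gas phase. Free energy then enters, and the computed value is a 31.6 kcal/mol barrier in free energy (harmonic, 1 atm) above the separated molecules at ωB97M-V/def2-TZVP//B3LYP-D3(BJ)/def2-SVP in the gas phase. A different treatment of the vibrations brings a 32.1 kcal/mol barrier in free energy (low modes after Grimme, 1 atm) above the separated molecules at ωB97M-V/def2-TZVP//B3LYP-D3(BJ)/def2-SVP in the gas phase. The standard state is the remaining choice. With the harmonic treatment, the change of standard state yields a 29.7 kcal/mol barrier in free energy (harmonic, 1 M) above the separated molecules at ωB97M-V/def2-TZVP//B3LYP-D3(BJ)/def2-SVP in the gas phase. With the Grimme treatment, it yields a 30.3 kcal/mol barrier in free energy (low modes after Grimme, 1 M) above the separated molecules at ωB97M-V/def2-TZVP//B3LYP-D3(BJ)/def2-SVP in the gas phase. Read as a shift, going from electronic energy to free energy (low modes after Grimme, 1 M) at B3LYP-D3(BJ)/def2-SVP in the gas phase raises the barrier, counted from the separated molecules, by 13.1 kcal/mol.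

What does the barrier do when the structures stay as they are and the method of the single-point energy changes? Keeping the structures of the saddle point and of the minima on both sides as B3LYP-D3(BJ)/def2-SVP gave them, the barrier in electronic energy above the separated molecules in the gas phase is 6.2 kcal/mol at B3LYP-D3(BJ)/def2-SVP, 5.8 kcal/mol at B3LYP-D3(BJ)/6-31G(d), 16.1 kcal/mol at B3LYP-D3(BJ)/def2-TZVP, 9.0 kcal/mol at M06-2X/6-31G(d) and 17.2 kcal/mol at ωB97M-V/def2-TZVP. Taken one at a time, going from B3LYP-D3(BJ)/def2-SVP to B3LYP-D3(BJ)/6-31G(d)//B3LYP-D3(BJ)/def2-SVP, in electronic energy in the gas phase, moves the barrier, counted from the separated molecules, by 0.4 kcal/mol, which counts as about the same. Next, going from B3LYP-D3(BJ)/def2-SVP to B3LYP-D3(BJ)/def2-TZVP//B3LYP-D3(BJ)/def2-SVP, in electronic energy in the gas phase, raises the barrier, counted from the separated molecules, by 10.0 kcal/mol. Finally, going from B3LYP-D3(BJ)/def2-SVP to M06-2X/6-31G(d)//B3LYP-D3(BJ)/def2-SVP, in electronic energy in the gas phase, raises the barrier, counted from the separated molecules, by 2.8 kcal/mol.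

What remains is where the step leads, the ring `C[C@]1(C2CCCC2)SOC=C1C(F)(F)F`. The step has a reaction energy in electronic energy between the minima at the two ends of the path at B3LYP-D3(BJ)/def2-SVP in the gas phase that comes to -61.3 kcal/mol. It also has a reaction energy in electronic energy between the minima at the two ends of the path at ωB97M-V/def2-TZVP//B3LYP-D3(BJ)/def2-SVP in the gas phase that comes to -52.5 kcal/mol.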